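Two bonds have to change in `CC(C)(C)O/[CH:3]=[CH:6]\[CH2:2][N:8]=[N+:1]=[N-:7]>>CC(C)(C)O[C@H:3]([CH:6]=[CH2:2])[N:7]=[N+:1]=[N-:8]`: N7-C3 has to form and N8-C2 has to break. Read the left side atom by atom. A tert-butoxy group stands on C3, C3 is double-bonded to C6, C6 is joined to the methylene carbon C2, and C2 carries the azide chain, which runs from N8 through N1 to the terminal N7. Now read the right side. C3 carries the oxygen, its hydrogen, C6 and N7, and C2 is now a methylene end, double-bonded to C6. So the azide chain has swapped its point of attachment: the nitrogen that was free on the left, N7, is the one bound to carbon on the right, and N8 is the free terminus. You can also read two changes in the carbon chain: C6-C3 drops to a single bond and C2-C6 rises to a double bond. The tert-butoxy group stays attached to C3 through its oxygen on both sides, so the atoms to keep in view are the three carbons C3, C6 and C2 and the three nitrogens N7, N1 and N8.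

The step drawn here, read from left to right, is a [3,3]-sigmatropic shift of an allylic azide (Winstein rearrangement).

Keep two conventions in mind as we walk the path. Unless something else is named, barriers are counted from the minimum at the reactant end of the path and given in electronic energy, in the gas phase, at B3LYP-D3(BJ)/def2-SVP. The charges are IAO charges and the bond orders are of Wiberg's kind, in the IAO basis.

Now put your eye on two pairs of atoms, N7 with C3 and N8 with C2, and watch them from the reactant end. In the calculation, once 2% of the stretch of the path in which the bonds change lies behind, the electronic energy at B3LYP-D3(BJ)/def2-SVP in the gas phase has come to 8.0 kcal/mol above the minimum at the reactant end of the path; N7-C3 measures 2.74 Å (bond order 0.03), N8-C2 measures 1.57 Å (0.85).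

Where does the transition state lie? On the computed path, the transition state comes at 49% of the stretch of the path in which the bonds change. By the other measure, the two forming and breaking bonds have made 49% of their change in bond order at the transition state, on average: by that measure (under 40% early, over 60% late) it is central; where it lies on the way, in per cent of the stretch, is another measure.

How high is the climb? The computed path has a barrier of 22.5 kcal/mol in electronic energy above the minimum at the reactant end of the path at B3LYP-D3(BJ)/def2-SVP in the gas phase. Beside that figure stands a barrier of 24.8 kcal/mol in electronic energy above the minimum at the reactant end of the path at ωB97M-V/def2-TZVP//B3LYP-D3(BJ)/def2-SVP in the gas phase.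

Now look at N7-C3 and N8-C2 again on the computed path: once 50% of the stretch of the path in which the bonds change lies behind, the electronic energy at B3LYP-D3(BJ)/def2-SVP in the gas phase has come to 22.5 kcal/mol above the minimum at the reactant end of the path; N7-C3 measures 2.25 Å (bond order 0.26), N8-C2 measures 2.29 Å (0.26).

Do the two bonds change together or one after the other? Along the path N8-C2 changes before N7-C3. At the transition state, which of the two has come further? N8-C2 is further along than N7-C3 at the transition state.

From the point at 50% of the stretch of the path in which the bonds change, the energy has 20.1 kcal/mol yet to fall to the minimum at the product end of the path. The calculation closes with a reaction energy of 2.4 kcal/mol in electronic energy between the minima at the two ends of the path at B3LYP-D3(BJ)/def2-SVP in the gas phase.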